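The first thought on seeing `CC(C)[C:7]([SiH2:3]C)=[O:8]>>CC(C)[C:7][O:8][SiH2:3]C` goes to silicon. On the left, Si3 is bonded to C7, the carbonyl carbon, and O8 is joined to that same carbon by a double bond. On the right, Si3 is bonded to O8, and C7 has two neighbours, O8 and the central carbon of the isopropyl group. Si3 carries two hydrogens and a methyl group on both sides of the arrow. The step drawn here, read from left to right, is a 1,2-shift of silicon from carbon to oxygen in an acylsilane. Two bonds are at stake in the drawing: Si3-O8 forms, and Si3-C7 breaks. C7-O8 drops to a single bond in the same step. The isopropyl group and the methyl group keep their bonds as drawn.

The forecaster pictured silicon partly bonded to both the carbon and the oxygen at the transition state. The forecaster reasoned that a large, electropositive silicon able to expand its coordination would tolerate such a bridged arrangement. It expected the strong new silicon-oxygen bond to pull the reaction along. The forecaster argued that the price would be a strong silicon-carbon bond mostly broken and a pi bond given up before the silicon-oxygen bond was complete. It guessed the barrier from that balance of gain and cost. The forecaster reasoned that the product, with its carbene centre at C7, should be much less stable than the ketone on the left. It concluded that the step should be clearly endothermic and that the transition state should come late, resembling the carbene more than the acylsilane. The forecaster reasoned that a late transition state would show its geometry in both bonds. It expected the silicon-carbon bond to be stretched well past its normal length. It expected the forming silicon-oxygen bond to be already fairly short, only modestly longer than in the product.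

Now the energies. The level is ωB97X-D/def2-TZVP//B3LYP-D3(BJ)/def2-SVP in the gas phase, the energies are given in enthalpy and a barrier is counted from the reactant at its lowest located minimum, unless something else is named. Between the two ends of the step, the calculation places a 30.9 kcal/mol reaction energy at ωB97X-D/def2-TZVP//B3LYP-D3(BJ)/def2-SVP in the gas phase, in enthalpy, between the reactant and the product, each at its lowest located minimum. The climb to the saddle point comes out as a 32.6 kcal/mol barrier at ωB97X-D/def2-TZVP//B3LYP-D3(BJ)/def2-SVP in the gas phase, in enthalpy, above the reactant at its lowest located minimum. The blind forecast of 32.0 kcal/mol for the barrier in enthalpy above the reactant at its lowest located minimum at ωB97X-D/def2-TZVP//B3LYP-D3(BJ)/def2-SVP in the gas phase came out 0.6 kcal/mol too low, which counts as a hit.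

The geometry of the breaking bond is the next question. The path opens with Si3-C7 measuring 1.95 Å at the reactant end of the path, and the saddle point of the step has Si3-C7 measuring 2.08 Å at the transition state. The forecast of 2.25 Å for Si3-C7 came out 0.17 Å too long. The forming bond comes next. The path closes with Si3-O8 measuring 1.74 Å at the product end of the path, and the same saddle point has Si3-O8 measuring 1.82 Å at the transition state. For this bond, the forecast of 1.90 Å for Si3-O8 came out 0.08 Å too long, which counts as a hit.

How do the electrons stand at that point? Bond orders are Wiberg bond orders in the IAO basis and charges are IAO charges, at B3LYP-D3(BJ)/def2-SVP. The optimised structure has an Si3-O8 bond order of 0.46 at the transition state, an Si3-C7 bond order of 0.47 and a C7-O8 bond order of 1.57. What do the atoms around the moving silicon carry? The path opens with Si3 with a charge of 0.70 e at the reactant end of the path, and the saddle point has Si3 with a charge of 0.96 e at the transition state. On the oxygen, the path opens with O8 with a charge of -0.39 e at the reactant end of the path, and the saddle point has O8 with a charge of -0.47 e at the transition state. On the carbon, the path opens with C7 with a charge of 0.14 e at the reactant end of the path, and the saddle point has C7 with a charge of 0.06 e at the transition state.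

How far have the bonds come? Si3-O8 stands at 65% of its change in bond order, and Si3-C7 stands at 50% of its change in bond order. The two forming and breaking bonds have made 58% of their change in bond order on average, with a synchronicity of 0.87 at the transition state. On the position of the saddle point along the path, the blind forecast that the transition state would be late does not hold: this is a central transition state.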